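Start with the ring of six atoms in which the bonds change, and find it in the reaction as drawn: `CS/[C:8](=[CH:5]/C)[O:6][B:1](C)C.[CH2:4]=[O:3]>>CS[C:8]([C@H:5](C)[CH2:4][O:3][B:1](C)C)=[O:6]`. The step drawn here, read from left to right, is an aldol addition of a boron enolate to an aldehyde over a ring of six in which boron passes from the enolate's oxygen to the aldehyde's.

What do you have on the left? First comes the boron enolate `C/[CH:5]=[C:8](\[O:6][B:1](C)C)SC`, with its carbon-carbon double bond between C5 and C8 and with O6 bound to B1. Beside it stands `[CH2:4]=[O:3]`, formaldehyde, whose C4 is joined to O3 by a double bond. And on the right? You find a single molecule, `CSC(=O)[C@H](C)COB(C)C`, a thioester.

Now take the bonds in turn. Which ones are new on the product side? There are two: C5-C4 forms between the enolate carbon and the aldehyde carbon, and B1-O3 forms between boron and the aldehyde oxygen. Which one is gone? O6-B1 breaks, the bond from boron to the enolate oxygen. What happens to the drawn double bonds? C5-C8 drops to a single bond, and so does O3-C4, while C8-O6 rises to a double bond.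

What sits at the reacting atoms? You see a methylthio group on C8, a methyl group and a hydrogen on C5, two hydrogens on C4, and two methyl groups on B1. In the product as drawn, C5 is a stereocentre with a defined configuration.

Energies, geometries and harmonic frequencies alike come from B3LYP-D3(BJ)/def2-SVP, gas phase; for both reaction energies the reactant side's energy is taken off the product side's: a difference between the separate, relaxed molecules of the two sides; in this class two molecules become one; free energies are for ideal gases at 298.15 K, each species at 1 atm; the entropy term of a correction is minus that temperature times the change of entropy, so a loss of entropy gives it a plus sign. A correction of +16.5 kcal/mol leads from this step's reaction energy of -45.6 kcal/mol in electronic energy to -29.1 kcal/mol in free energy. Two molecules end as one, so free motion has turned into vibration: the entropy term alone comes to +12.6 kcal/mol; zero-point energy and thermal enthalpy make up the other +3.9 kcal/mol of the correction. Leaving the class aside and counting all 30,148 computed steps in which two molecules become one, none larger than 28 non-hydrogen atoms, the median correction is +18.1 kcal/mol, four in five from +16.0 kcal/mol to +19.8 kcal/mol; for a step whose class is not counted, that gives the rule by the count of molecules: electronic reaction energy plus 18.1 kcal/mol, margin 2.1 kcal/mol. The margin is too narrow for some kinds of joining, though, whose correction is only about 15 kcal/mol. In this class by itself 70 steps are counted: a median correction of +16.3 kcal/mol, with four in five from +15.0 kcal/mol to +16.9 kcal/mol; this step's own correction lies inside that range. For a further step of the class: add 16.3 kcal/mol to its electronic reaction energy to obtain the one in free energy; margin 1.3 kcal/mol (how far that range reaches from its median: at least four in five of the counted steps stay within that margin); the two margins come from how far the corrections scatter; the error of the level itself is in neither. This step by the count of molecules: -27.5 kcal/mol, against -29.1 kcal/mol from the calculation, a gap of 1.6 kcal/mol, inside the count's margin of 2.1 kcal/mol. The class's rule, worked likewise: -45.6 kcal/mol plus 16.3 kcal/mol gives -29.3 kcal/mol, and that lies 0.2 kcal/mol from the computed -29.1 kcal/mol, inside the class's margin of 1.3 kcal/mol; on this step the class's rule is the closer of the two.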